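How high is the climb that closes the ring in this step?

The step as drawn is `C[C:4](C)=[N+:1]=[N-:3].c1ccc(C[C:2]#[CH:8])nc1>>C[C:4]1(C)[N:1]=[N:3][CH:8]=[C:2]1Cc1ccccn1`.

The step drawn here, read from left to right, is a 1,3-dipolar cycloaddition of a diazo compound to an alkyne.

Partner A is `C[C:4](C)=[N+:1]=[N-:3]`, which bears N1, N3 and C4, and partner B is `[CH:8]#[C:2]Cc1ccccn1`, which bears C2 and C8.

Which bonds have to change? Two new bonds form, C4-C2 and N3-C8, and the product holds a five-membered ring. C4-N1 drops to a single bond. C2-C8 is drawn triple in partner B and double in the product.

Which groups stand at the reacting atoms? C4 carries two methyl groups. C2 bears a methylene group with the pyridine ring on it, and C8 carries only its hydrogen. Each new bond therefore joins one end of the three-atom chain of partner A to one end of the triple bond of partner B.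

How far apart are these atoms at the top of the path? The optimised structure has 2.31 Å for C4-C2 and 2.28 Å for N3-C8 at the transition state. The finished ring has C4-C2 measuring 1.51 Å at the product end of the path and N3-C8 measuring 1.43 Å.

Bond orders are Wiberg bond orders in the IAO basis, at B3LYP-D3(BJ)/def2-SVP. On that measure, how far have the new bonds come, and do they share the work evenly? The bond order of C4-C2 at the transition state, 0.27, and that of N3-C8, 0.27, are about the same. In the calculation, the two forming bonds have made 26% of their change in bond order on average at the transition state.

What has become of the bonds already present in the partners? The same structure carries C4-N1 with a bond order of 1.28, C2-C8 with a bond order of 2.57 and N1-N3 with a bond order of 2.27.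

Where on the path does this point lie, and how does the path run? The transition state is early, and along the path the bonds change in one stage.

Which pairing of frontier orbitals lies closer in energy? The gap from the HOMO of partner A to the LUMO of partner B at B3LYP-D3(BJ)/def2-SVP, 4.5 eV, is smaller than the gap from the HOMO of partner B to the LUMO of partner A at B3LYP-D3(BJ)/def2-SVP, 6.0 eV.

Now the energies. The setting, unless another is named: electronic energy, ωB97X-D/def2-SVP//B3LYP-D3(BJ)/def2-SVP, the gas phase, with a barrier measured from the complex of the two partners.

What does it take to bend each partner into shape? The electronic distortion energy of partner A at B3LYP-D3(BJ)/def2-SVP in the gas phase, 15.7 kcal/mol, is larger than that of partner B, 11.3 kcal/mol. Set against that cost stands an electronic interaction energy of -17.4 kcal/mol between the two distorted partners at the transition state at B3LYP-D3(BJ)/def2-SVP in the gas phase.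

How high, then, is the climb? The step has a 20.4 kcal/mol barrier at ωB97X-D/def2-SVP//B3LYP-D3(BJ)/def2-SVP in the gas phase, in electronic energy, above the complex of the two partners.

Where does the step end? The path closes with a -55.8 kcal/mol reaction energy at ωB97X-D/def2-SVP//B3LYP-D3(BJ)/def2-SVP in the gas phase, in electronic energy, between the minima at the two ends of the path.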